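`O=[C:6]=[CH:4]F.CO[C:8](OC)=[CH2:7]`

A fluorine and a hydrogen sit on C4, right beside the ketene carbon C6, and two methoxy groups sit on C8, right beside the methylene end C7, in the reaction as drawn: `O=[C:6]=[CH:4]F.CO[C:8](OC)=[CH2:7]>>CO[C:8]1(OC)[C:6](=O)[C@@H:4](F)[CH2:7]1`.

The step drawn here, read from left to right, is a [2+2] cycloaddition of a ketene with an alkene to a cyclobutanone.

The ketene is `O=[C:6]=[CH:4]F`. C6 stands between the oxygen and C4, with a double bond to each and no further group on it. C4 carries the fluorine and one hydrogen, and it is the one carbon of this molecule with a hydrogen on it.

The alkene is `CO[C:8](OC)=[CH2:7]`. Its double bond runs between C7 and C8. C7 carries two hydrogens and nothing else. C8 carries no hydrogen: each of its two further bonds goes to the oxygen of a methoxy group. Neither molecule holds a ring or a formal charge.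

Two bonds form between the molecules. C4-C7 is one, from the fluorine-bearing carbon of the ketene to the methylene end of the alkene. C6-C8 is the other, from the ketene carbon that bears the oxygen to the carbon with the methoxy groups. C4-C6 drops to a single bond, and C8-C7 drops to a single bond. No bond breaks in the drawing: the carbon-fluorine bond, the carbon-oxygen double bond at C6 and both methoxy groups stand on the same carbons on both sides of the arrow.

The product, `CO[C:8]1(OC)[C:6](=O)[C@@H:4](F)[CH2:7]1`, holds a new four-membered ring of carbon, in which the ketone carbon C6 has C4 and C8 as neighbours and C4 is drawn as a stereocentre.

Counted from the separated molecules; in this class two molecules meet at the saddle point; all at B3LYP-D3(BJ)/def2-SVP in the gas phase, the geometries and harmonic frequencies too. The energy that vibrations keep at absolute zero, the zero-point energy, differs between starting point and saddle point: that difference is added. This reaction's barrier: 13.0 kcal/mol in electronic energy, 14.7 kcal/mol with zero-point energy; the correction is +1.7 kcal/mol. Over 86 counted reactions of the class: a median of +1.4 kcal/mol, +0.9 kcal/mol to +1.9 kcal/mol for four in five. Among these reactions a correction of +1.4 kcal/mol brought the electronic barrier to the one with zero-point energy, within a margin of 0.5 kcal/mol, in at least four cases in five. This reaction's own sum, 14.4 kcal/mol, misses the computed 14.7 kcal/mol by 0.3 kcal/mol: inside the margin.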